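`[CH:1]#[N+:7][NH-:9].CN(C)C(=O)[CH:6]=[CH2:8]`

The new bonds are C1-C8 and N9-C6, and the reaction that has to make them is `[CH:1]#[N+:7][NH-:9].CN(C)C(=O)[CH:6]=[CH2:8]>>CN(C)C(=O)[C@@H:6]1[NH:9][N:7]=[CH:1][CH2:8]1`. The step drawn here, read from left to right, is a 1,3-dipolar cycloaddition of a nitrile imine to an alkene. On the left stands a chain of three atoms: C1 carries one hydrogen and a triple bond to N7, N7 carries a formal positive charge, and N9, joined to N7, carries one hydrogen and a formal negative charge. Its partner is an alkene, whose double bond C8-C6 links a terminal methylene carbon, C8, to C6, which carries one hydrogen and the carbonyl carbon of a dimethylamide group. On the right stands one neutral molecule with a five-membered ring of C1, N7, N9, C6 and C8. C8-C6 drops to a single bond, and C8 is a methylene group between C6 and C1. C1-N7, triple on the left, is a double bond on the right. N9 is bonded to N7 and C6, with no formal charge on either nitrogen. C6 is a stereocentre in the product as drawn. No atom leaves either molecule.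

One set of geometries, optimised at B3LYP-D3(BJ)/def2-SVP, serves both levels; electronic energies in the gas phase are used throughout; reaction energies are differences between the separate, relaxed molecules of the two sides. From B3LYP-D3(BJ)/def2-SVP to B3LYP-D3(BJ)/def2-TZVP this step's reaction energy goes from -63.9 kcal/mol to -58.0 kcal/mol; the shift is +5.9 kcal/mol. For this class (323 counted steps), the same change of level shifts the reaction energy by +6.8 kcal/mol in the median, by +5.8 kcal/mol to +9.1 kcal/mol in eight of ten; among those counted, this step lies inside that span. As to a further step of the class, the class's rule gives its reaction energy at B3LYP-D3(BJ)/def2-TZVP as the one at B3LYP-D3(BJ)/def2-SVP plus 6.8 kcal/mol; the margin is 2.3 kcal/mol, that span's farthest reach from its median; that margin is on the change of level alone. For this step the rule yields -63.9 kcal/mol plus 6.8 kcal/mol, that is -57.1 kcal/mol; at B3LYP-D3(BJ)/def2-TZVP the calculation gives -58.0 kcal/mol, 0.9 kcal/mol away, inside the margin. This step's reaction energy is better taken from ωB97M-V/def2-TZVP, which on the same geometries gives -69.4 kcal/mol.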